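`C[C:9](=[CH2:5])[O:7][CH2:6][C:2]#[C:4]c1ccccc1F`

Start with the drawing. C9 carries a methyl group, is double-bonded to the methylene end C5, and holds O7. O7 is tied to the methylene carbon C6, C6 to C2, and C2 is triple-bonded to C4, which carries a benzene ring with a fluorine on the carbon next to the point of attachment. The six atoms C5, C9, O7, C6, C2 and C4 make one chain, with C5 and C4 at its ends.

The reaction as drawn is `C[C:9](=[CH2:5])[O:7][CH2:6][C:2]#[C:4]c1ccccc1F>>C[C:9]([CH2:5][C:4](c1ccccc1F)=[C:2]=[CH2:6])=[O:7]`.

Across the arrow, C5-C4 forms and O7-C6 breaks. In the same step C9-O7 rises to a double bond, C5-C9 drops to a single bond, C6-C2 rises to a double bond, and C2-C4 goes from a triple bond to a double bond. The product has a ketone at C9 and an allene across C4, C2 and C6. As drawn, from left to right, this step is a propargyl Claisen-type [3,3]-sigmatropic rearrangement to an allene.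

How high is the saddle point between these two structures? How far does that number move from one kind of energy to the next? And from which starting point is it counted?

Here the level is ωB97M-V/def2-TZVP//B3LYP-D3(BJ)/def2-SVP in the gas phase, energies are told in electronic energy and a barrier is measured from the reactant at its lowest located minimum, save where something else is named. For the bare electronic energy, the calculation finds a barrier that comes to 31.9 kcal/mol above the reactant at its lowest located minimum, in electronic energy at ωB97M-V/def2-TZVP//B3LYP-D3(BJ)/def2-SVP in the gas phase. Next on the ladder comes a barrier that comes to 30.1 kcal/mol above the reactant at its lowest located minimum, in electronic energy with zero-point energy at ωB97M-V/def2-TZVP//B3LYP-D3(BJ)/def2-SVP in the gas phase. One rung up stands a barrier that comes to 29.8 kcal/mol above the reactant at its lowest located minimum, in enthalpy at ωB97M-V/def2-TZVP//B3LYP-D3(BJ)/def2-SVP in the gas phase. The number a chemist planning a reaction tends to ask for is a barrier that comes to 31.8 kcal/mol above the reactant at its lowest located minimum, in free energy (harmonic, 1 atm) at ωB97M-V/def2-TZVP//B3LYP-D3(BJ)/def2-SVP in the gas phase.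

The treatment of low modes after Grimme places each vibration's entropy between that of a harmonic oscillator and that of a free rotor, closer to the rotor the softer the vibration, while zero-point energy and enthalpy stay harmonic. With that treatment the computed value is a barrier that comes to 30.9 kcal/mol above the reactant at its lowest located minimum, in free energy (low modes after Grimme, 1 atm) at ωB97M-V/def2-TZVP//B3LYP-D3(BJ)/def2-SVP in the gas phase.

The standard state is the last thing to change. For the harmonic treatment, the switch brings a barrier that comes to 31.8 kcal/mol above the reactant at its lowest located minimum, in free energy (harmonic, 1 M) at ωB97M-V/def2-TZVP//B3LYP-D3(BJ)/def2-SVP in the gas phase. For the treatment after Grimme, the same switch brings a barrier that comes to 30.9 kcal/mol above the reactant at its lowest located minimum, in free energy (low modes after Grimme, 1 M) at ωB97M-V/def2-TZVP//B3LYP-D3(BJ)/def2-SVP in the gas phase.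

Now the starting point. The minimum at the reactant end of the path is a starting point of its own, and counting from it the calculation has a barrier that comes to 29.0 kcal/mol above the minimum at the reactant end of the path, in electronic energy at ωB97M-V/def2-TZVP//B3LYP-D3(BJ)/def2-SVP in the gas phase.

Where does the step lead? The path ends with a -23.5 kcal/mol reaction energy between the minima at the two ends of the path, in electronic energy at ωB97M-V/def2-TZVP//B3LYP-D3(BJ)/def2-SVP in the gas phase. The second level gives a -24.0 kcal/mol reaction energy between the minima at the two ends of the path, in electronic energy at B3LYP-D3(BJ)/def2-SVP in the gas phase.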